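Which bonds have to change in `n1c(NC2CCCC2)c(-c2ccc(OC)cc2)[c:9](nc1C)[Cl:7].C[NH:2]C>>[NH+:2]([c:9]1c(c(NC2CCCC2)nc(n1)C)-c1ccc(cc1)OC)(C)C.[Cl-:7]`? C9-N2 forms and C9-Cl7 breaks. Look at the drawing with me. C9 is a carbon of a six-membered ring with two nitrogens; it has a ring nitrogen on one side, and it bears Cl7. The ring carbon on its other side carries the methoxyphenyl group, and the next one along carries the cyclopentylamino group. N2 is the nitrogen of the dimethylamine, with two methyl groups and one hydrogen. In the product, N2 is bonded to C9 and carries a positive formal charge, with Cl7 apart as chloride. The drawing shows an attack by a neutral amine on a chlorine-bearing heteroaryl carbon.

So how high is the saddle point between these two sides? And what do you mean when you say the barrier? Let us fix the terms: the measure is gas-phase electronic energy, from the separated molecules, except where stated. The source of structures and energies is OrbMol v2, which is a neural network potential. You begin with a bare number: the calculation gives an 18.4 kcal/mol barrier in electronic energy above the separated molecules. The path began from a single initial conformer.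

What changes with the kind of energy? In the treatment of low modes after Grimme, each vibration's entropy lies between that of a harmonic oscillator and that of a free rotor, the softer vibrations closer to the rotor, while zero-point energy and enthalpy stay harmonic. Free energy (1 atm, 298 K, Grimme's treatment of low modes) instead of electronic energy raises the barrier from the separated molecules by 14.7 kcal/mol. That brings you to a 33.1 kcal/mol barrier in free energy above the separate molecules.

From where do you count? With two partners you have two zeros: the isolated molecules and the pair that they form together. The electronic barrier is 7.1 kcal/mol higher from the complex of both partners than from the separate molecules. Here you read a 25.5 kcal/mol barrier in electronic energy above the complex of the two partners. And in free energy, the same zero gives a 27.4 kcal/mol barrier in free energy above the partners' complex.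

Where does the step go? It shows a reaction energy that comes to -11.6 kcal/mol in electronic energy between the two end minima, the products staying together as an ion pair (the zero here is the complex, not the separate molecules). The potential aims to copy ωB97M-V/def2-TZVPD. A shift fitted to DFT on similar steps lowered the energy of the saddle point by three tenths of a kcal/mol.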